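The bonds to make and break sit in this reaction, `C[O:9][C:4](C)(C)[C@@H:5](N)[C@@H:6](C)O>>C[O:9][C@@H:5](N)[C:4](C)(C)[C@@H:6](C)O`: C4-C6 forms, C5-O9 forms, C5-C6 breaks, C4-O9 breaks.

The steps of one class all share one pattern of changing bonds between the same elements; in this step a carbon-carbon bond forms, a carbon-oxygen bond forms, a carbon-carbon bond breaks and a carbon-oxygen bond breaks; the members are steps that start from one molecule, taken from two public data sets and computed anew. Of a structure only the changing bonds, and which of them have an atom in common, decide on membership; 10 non-hydrogen atoms is the largest member's size.

Reactant first, `C[O:9][C:4](C)(C)[C@@H:5](N)[C@@H:6](C)O`: an open chain, neutral as drawn, with no ring anywhere, and its backbone runs through C4, C5 and C6 in a row. C4 has no hydrogen. It carries two methyl groups and the methoxy group, and its fourth bond goes to C5. O9 is the methoxy oxygen, bonded to C4 and to its own methyl carbon. C5, the middle carbon, bears one hydrogen and the amino group. C6, at the end, bears one hydrogen, a methyl group and the hydroxyl group. C5 and C6 are drawn with a defined configuration; C4, with its two identical methyl groups, has none.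

Now the changes. C4-O9 breaks and C5-O9 forms, which hands the methoxy group from C4 to its neighbour C5. C5-C6 breaks and C4-C6 forms, which hands C6, with its methyl group, hydroxyl group and hydrogen, the opposite way, from C5 to C4. The two transfers belong to the same step, one molecule in and one molecule out. At the saddle point the reacting atoms C4, C6, C5 and O9 form a ring of four atoms. The product, `C[O:9][C@@H:5](N)[C:4](C)(C)[C@@H:6](C)O`, is again an open chain: C5 now bears an oxygen and a nitrogen on one carbon, and C4 is now bonded to four carbons.

Both barriers are electronic energies in the gas phase, counted from the minimum at the reactant end of the path, on geometries from B3LYP-D3(BJ)/def2-SVP. From B3LYP/def2-SVP to B3LYP-D3(BJ)/def2-SVP this step's barrier goes from 83.5 kcal/mol to 82.5 kcal/mol: by -1.0 kcal/mol. Eight of ten of the 95 steps of its class computed alike show a move between -1.2 kcal/mol and 0.0 kcal/mol, with a median of -0.6 kcal/mol: this step lies inside that span. Take the barrier at B3LYP/def2-SVP of a next step computed alike and add the median of its class; the barrier at B3LYP-D3(BJ)/def2-SVP should lie within 0.6 kcal/mol of that: it held in eight of ten or more of these steps. With nothing added this step's barriers at B3LYP/def2-SVP and at B3LYP-D3(BJ)/def2-SVP lie 1.0 kcal/mol apart; with the median added the sum reads 82.9 kcal/mol and misses by 0.4 kcal/mol: within the allowance. This step is one of the 95 steps counted. On the same geometries the more reliable ωB97M-V/def2-TZVP gives this step a barrier of 91.6 kcal/mol.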